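The reaction as drawn is `O=C1CC[N+:1](=[CH2:8])[N-:4]1.Brc1ccc(C[C:9]#[CH:7])cc1>>O=C1CC[N:1]2[CH2:8][C:9](Cc3ccc(Br)cc3)=[CH:7][N:4]12`. In the left-hand molecule N1 carries a formal positive charge, a double bond to the methylene carbon C8 and a ring methylene group. Its neighbour N4 carries a formal negative charge and is bonded to the ring carbonyl carbon. That molecule is built on a five-membered ring. In the alkyne, C7 is the terminal carbon and keeps its hydrogen, while C9 bears a benzyl group with bromine at the para position of the arene. Two new bonds form, C8-C9 and N4-C7. C8-N1 drops to a single bond, and C9-C7 ends as a double bond. The product `O=C1CCN2CC(Cc3ccc(Br)cc3)=CN12` has two five-membered rings that share a nitrogen-nitrogen bond. The step drawn here, read from left to right, is a 1,3-dipolar cycloaddition of an azomethine imine to an alkyne.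

The forecaster judged the cyclic dipole to be moderately stabilized. It reasoned that an unactivated alkyne would be a poor partner for that dipole. The transition state should therefore demand distortion of both molecules. The forecaster reasoned that replacing an alkyne pi bond and the delocalized dipole by two new sigma bonds would make the step exothermic.

To put numbers on the climb, here the level is ωB97M-V/def2-TZVP//B3LYP-D3(BJ)/def2-SVP in the gas phase, energies are told in electronic energy and a barrier is measured from the separated molecules, save where something else is named. The calculation arrives at a barrier that comes to 9.4 kcal/mol above the separated molecules, in electronic energy at ωB97M-V/def2-TZVP//B3LYP-D3(BJ)/def2-SVP in the gas phase. On the height of that climb, the blind forecast of 23.0 kcal/mol for the barrier in electronic energy above the separated molecules at ωB97M-V/def2-TZVP//B3LYP-D3(BJ)/def2-SVP in the gas phase proved 13.6 kcal/mol too high.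

Another count starts at the complex of the two partners. The same saddle point then has a barrier that comes to 18.3 kcal/mol above the complex of the two partners, in electronic energy at ωB97M-V/def2-TZVP//B3LYP-D3(BJ)/def2-SVP in the gas phase. Counted from the complex of the two partners the barrier in electronic energy at B3LYP-D3(BJ)/def2-SVP in the gas phase is 10.4 kcal/mol higher than counted from the separated molecules. One caution: in a basis of this size each partner borrows the other's basis functions once the two are close, which lowers the complex and the transition state by a few kcal/mol against the separated molecules (basis-set superposition). The level of theory is the next thing to vary, with every structure kept in place.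

Keeping the structures of the saddle point and of the minima on both sides as B3LYP-D3(BJ)/def2-SVP gave them, the barrier in electronic energy above the separated molecules in the gas phase is 4.9 kcal/mol at B3LYP-D3(BJ)/def2-SVP, 6.7 kcal/mol at M06-2X/6-31G(d), 11.3 kcal/mol at ωB97X-D/def2-TZVP and 9.4 kcal/mol at ωB97M-V/def2-TZVP. Each of these values can be set against the level that supplied the geometries. Going from B3LYP-D3(BJ)/def2-SVP to M06-2X/6-31G(d)//B3LYP-D3(BJ)/def2-SVP, in electronic energy in the gas phase, raises the barrier, counted from the separated molecules, by 1.8 kcal/mol. In the same comparison, going from B3LYP-D3(BJ)/def2-SVP to ωB97X-D/def2-TZVP//B3LYP-D3(BJ)/def2-SVP, in electronic energy in the gas phase, raises the barrier, counted from the separated molecules, by 6.4 kcal/mol.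

A continuum around the molecules enters last. Going from the gas phase to a conductor-like polarizable continuum model of acetonitrile at B3LYP-D3(BJ)/def2-SVP, in electronic energy, raises the barrier, counted from the separated molecules, by 5.7 kcal/mol; likewise, going from the gas phase to the SMD (solvation model based on density) continuum model of acetonitrile at B3LYP-D3(BJ)/def2-SVP, in electronic energy, raises the barrier, counted from the separated molecules, by 5.3 kcal/mol. The other solvent comes with the same pair of models: going from the gas phase to a conductor-like polarizable continuum model of toluene at B3LYP-D3(BJ)/def2-SVP, in electronic energy, raises the barrier, counted from the separated molecules, by 3.0 kcal/mol, and going from the gas phase to the SMD (solvation model based on density) continuum model of toluene at B3LYP-D3(BJ)/def2-SVP, in electronic energy, raises the barrier, counted from the separated molecules, by 2.8 kcal/mol.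

What remains is where the step leads. The step reaches a reaction energy that comes to -59.5 kcal/mol between the separate, relaxed molecules of the two sides, in electronic energy at ωB97M-V/def2-TZVP//B3LYP-D3(BJ)/def2-SVP in the gas phase. The blind forecast of -42.0 kcal/mol for the reaction energy in electronic energy between the separate, relaxed molecules of the two sides at ωB97M-V/def2-TZVP//B3LYP-D3(BJ)/def2-SVP in the gas phase proved 17.5 kcal/mol too high. The path shows a reaction energy that comes to -50.6 kcal/mol between the minima at the two ends of the path, in electronic energy at ωB97M-V/def2-TZVP//B3LYP-D3(BJ)/def2-SVP in the gas phase. The calculation adds a reaction energy that comes to -51.5 kcal/mol between the minima at the two ends of the path, in electronic energy at B3LYP-D3(BJ)/def2-SVP in the gas phase.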